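`C[C:9](C)([OH:5])/[C:1](O)=[CH:3]/N`

C3-O5 has to be made and C9-O5 has to be broken in this step: `C[C:9](C)([OH:5])/[C:1](O)=[CH:3]/N>>C[C:9](C)=[C:1](O)[C@@H:3](N)[OH:5]`. This step is classed by the bonds that change in it: a carbon-oxygen bond forms, a carbon-oxygen bond breaks, a carbon-carbon single bond becomes a double bond and a carbon-carbon double bond becomes a single bond; the other members are steps that start from one molecule, taken from two public data sets and computed anew, that share this pattern. The class takes in which changing bonds share an atom and leaves out all else in a structure; in size the members go up to 10 non-hydrogen atoms.

What is the starting molecule? It is one open chain of eight non-hydrogen atoms. C9 bears two methyl groups and the hydroxyl oxygen O5. C9 is singly bonded to C1. C1 bears a hydroxyl group of its own and is doubly bonded to C3. C3 bears an amino group and one hydrogen.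

Which bonds change, and between which atoms? O5 is the atom that changes its carbon partner, from C9 to C3, at the two ends of the chain of carbons C9, C1 and C3. The C9-O5 bond breaks and the C3-O5 bond forms. C1-C3 drops to a single bond. C9-C1 rises to a double bond.

What shape do the reacting atoms take at the saddle point? C1, C3, O5 and C9 form a ring of four atoms there.

What does the product bear that is new? C9 now bears no oxygen. C3 is a saturated carbon bearing C1, the amino group, the hydroxyl oxygen O5 and one hydrogen, with its configuration drawn as defined.

The two barriers told here count from the minimum at the reactant end of the path; in this class one molecule passes through the saddle point; all at B3LYP-D3(BJ)/def2-SVP in the gas phase, the geometries and harmonic frequencies too. Vibrations keep half a quantum each even at absolute zero: the zero-point energy; its change on the way to the saddle point goes into the barrier. For this step the calculation gives 57.1 kcal/mol in electronic energy and 54.7 kcal/mol with zero-point energy: its correction is -2.4 kcal/mol. Four in five of 284 counted steps of the class show a correction from -3.2 kcal/mol to -1.6 kcal/mol, median -2.5 kcal/mol; this step's correction lies inside that range. On a further step of the class take 2.5 kcal/mol off the electronic barrier and keep a margin of 0.9 kcal/mol: that held in at least four of five counted steps. Here: 54.6 kcal/mol with the median correction, 54.7 kcal/mol by the calculation: 0.1 kcal/mol apart, inside the margin.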